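`C[C:8](C)([S@@+:2](c1cccc(Cl)c1)[CH2-:6])[CH3:9]`

H9-C6, H9-C9 and C8-S2 are the bonds to be made and broken in `C[C:8](C)([S@@+:2](c1cccc(Cl)c1)[CH2-:6])[CH3:9]>>Clc1cccc([S:2][CH3:6])c1.C[C:8](C)=[CH2:9]`.

The step drawn here, read from left to right, is an alpha',beta elimination of a free sulfonium ylide over five centres, the ylide carbon taking the beta hydrogen, giving an alkene and a sulfide.

What is the molecule on the left? It carries two formal charges: the positive one on S2 and the negative one on C6, a methylene carbon bonded to S2. S2 has three partners: C6, C8 and a benzene ring with a chlorine meta to the sulfur. S2 is drawn as a stereocentre. C8 bears two unlabelled methyl groups and C9, and C9 is a third methyl carbon, with H9 among its three hydrogens.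

What stands on the right? Two neutral molecules. One is the sulfide, in which S2 has two partners: the chlorinated ring and C6, now a methyl carbon. The other is isobutene, in which C8 bears two methyl groups and C9 is a methylene end.

Which bonds differ between the two sides? H9 passes from C9 to C6: H9-C6 is the new bond and H9-C9 is lost. C8-S2 breaks, and C9-C8 rises to a double bond. Neither formal charge remains on the right.

Both levels are run on one set of geometries, from B3LYP-D3(BJ)/def2-SVP; by reaction energy is meant the difference between the separate, relaxed molecules of the two sides; the comparison is of electronic energies in the gas phase. The reaction energy of this step is -43.9 kcal/mol at B3LYP/def2-SVP, -33.3 kcal/mol at B3LYP-D3(BJ)/def2-SVP; the shift is +10.6 kcal/mol. Over 62 counted steps of this class, the same change of level shifts the reaction energy by +7.5 kcal/mol in the median, by +5.4 kcal/mol to +10.6 kcal/mol in eight of ten; this step is among those counted and lies at the upper end of that span. For a further step of this class, add 7.5 kcal/mol to its reaction energy at B3LYP/def2-SVP to estimate the one at B3LYP-D3(BJ)/def2-SVP, give or take 3.1 kcal/mol, that span's farthest reach from its median; what the margin covers is the shift's spread among the counted steps, not the error of either level. For this step the rule yields -43.9 kcal/mol plus 7.5 kcal/mol, that is -36.4 kcal/mol, where B3LYP-D3(BJ)/def2-SVP gives -33.3 kcal/mol; the difference, 3.1 kcal/mol, is inside the margin; if the 7.5 kcal/mol is left out, the gap comes to 10.6 kcal/mol.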